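Problem. The diamino-substituted epoxide `NC(N)C1CO1` splits into two molecules according to `C1O[CH:8]1[CH:9]([NH2:4])[NH2:3]>>[NH2+:4]=[C-:9][NH2:3].C1O[CH2:8]1`. How high is the barrier of this step, and where does its transition state stand between the two sides? The level is B3LYP-D3/TZVP in the gas phase and the energies are given in electronic energy, unless something else is named; a barrier is counted from the reactant as the data set optimised it on its own. The RGD1 data set gives the energies, at B3LYP-D3/TZVP; ours, on the set's geometries, are the bond orders and charges, at B3LYP-D3(BJ)/def2-SVP; the set assigned the saddle point to this reaction with a trained classifier, and it reports no path followed from it at a DFT level.

Solution. The structures are read as drawn. In the reactant C9 carries H9, the two amino nitrogens N3 and N4, and the ring carbon C8 of the three-membered ether ring. On the product side C9 keeps only its two nitrogens, drawn with a formal negative charge on C9 and a formal positive charge on N4, and C8 carries the former H9 in the unsubstituted ring `C1[CH2:8]O1`. Three bonds therefore change as drawn: C8-C9 breaks, C9-H9 breaks, and C8-H9 forms. The ring oxygen and the second ring carbon have the same neighbours on both sides. The reacting atoms C8, C9 and H9 form a ring of three atoms at the saddle point.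

Two questions follow: what the barrier is, and what the three-membered arrangement looks like. From the structures, the forecaster reasoned that the two amino groups would stabilise the departing carbon fragment through their lone pairs. It reasoned that cleaving a carbon-carbon single bond of a saturated molecule should be costly all the same. The forecaster assumed that the ether ring would be a spectator and that its oxygen would give the hydrogen shift no help. The forecaster thought that the back reaction should be easy, so the barrier was expected to lie only a little above the reaction energy. For the geometry the forecaster pictured a carbon-carbon bond stretched widely, and it expected the hydrogen to sit between the two carbons at a stretched distance from its new partner.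

For the energy of the split, the calculation gives a reaction energy in electronic energy at B3LYP-D3/TZVP in the gas phase (between the molecules of the two sides, each as the data set optimised it on its own) that comes to 32.5 kcal/mol. For the climb itself it gives a 96.0 kcal/mol barrier in electronic energy at B3LYP-D3/TZVP in the gas phase (above the reactant as the data set optimised it on its own). The way back then has a reverse barrier in electronic energy at B3LYP-D3/TZVP in the gas phase (above the separate products, each as the data set optimised it on its own) that comes to 63.5 kcal/mol. At this level, counted from the separate products, the back reaction is harder than the forecaster expected. On the barrier: the blind forecast of 62.0 kcal/mol for the barrier in electronic energy at B3LYP-D3/TZVP in the gas phase (above the reactant as the data set optimised it on its own) lies 34.0 kcal/mol under the calculated value.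

Next comes the geometry of the three-atom ring. The calculated saddle point shows lengths of 1.21 Å for C8-H9 and 1.48 Å for C9-H9 and 1.74 Å for C8-C9 at the transition state. On the new bond to hydrogen: the forecast of 1.40 Å for C8-H9 is 0.19 Å longer than the calculated value. On the carbon-carbon bond: the forecast of 2.25 Å for C8-C9 is 0.51 Å longer than the calculated value.

How far each bond has changed is a question for the bond orders. Charges are IAO charges and bond orders are Wiberg bond orders in the IAO basis, at B3LYP-D3(BJ)/def2-SVP on the data set's geometries. For the three bonds of the ring the calculation gives a bond order of 0.54 for C8-H9 at the transition state, a bond order of 0.35 for C9-H9 and a bond order of 0.61 for C8-C9. In shares of the change, C8-H9 has made 57% of its change in bond order, and C9-H9 has made 62% of its change in bond order. For the carbon-carbon bond, C8-C9 has made 35% of its change in bond order. Set against the two bonds to hydrogen, at the transition state, C8-H9 is further along than C8-C9, and C9-H9 is further along than C8-C9 at the transition state. The two bonds from C9 to nitrogen are the remaining ones that respond, and here the calculation gives a bond order of 1.21 for C9-N4 at the transition state and a bond order of 1.14 for C9-N3. The charges at the three ring atoms come out as C9 with a charge of 0.00 e, H9 with a charge of 0.18 e and C8 with a charge of 0.02 e. For the position of the saddle point between the two sides, on average the three forming and breaking bonds stand at 52% of their change in bond order.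

The answer: a barrier of 96.0 kcal/mol in electronic energy at B3LYP-D3/TZVP in the gas phase (above the reactant as the data set optimised it on its own); a central transition state.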